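I start with the drawing: `C[CH:1]=[N+:4]=[N-:8].C[C:3]#[C:6]C(F)(F)F>>C[C@H:1]1[N:4]=[N:8][C:6](C(F)(F)F)=[C:3]1C`. The forecaster reasoned that the methyl-bearing diazo carbon C1 should be the electron-rich end of the dipole. The step drawn here, read from left to right, is a 1,3-dipolar cycloaddition of a diazo compound to an alkyne. Partner A is `C[CH:1]=[N+:4]=[N-:8]`, which bears C1, N4 and N8, and partner B is `C[C:3]#[C:6]C(F)(F)F`, which bears C3 and C6.

I commit to the connectivity first. C1-C3 forms and N8-C6 forms, so a five-membered ring closes. The ring atoms, in order, are C1, N4, N8, C6 and C3. C1-N4 drops to a single bond. The triple bond between C3 and C6 ends up as the carbon-carbon double bond of the ring. C1 keeps its hydrogen and its methyl group. C3 carries a methyl group, and C6 carries the trifluoromethyl group. That is what the drawing gives me.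

I go back to the forecaster's reasoning. The forecaster reasoned that the trifluoromethyl group should pull density out of the triple bond. It reasoned that C3 should then be the site for attack by C1. The terminal nitrogen N8 was expected to pair with C6. It thought the two partners well matched. The methyl group on C3 should work against that match. The forecaster inferred a barrier from this balance. The forecaster expected C1-C3 to be shorter than N8-C6 at the transition state. It argued that the strong energy release of the ring closure should put the transition state nearer the reactants. Both forming bonds should still be long there. It concluded that the transition state should be early.

Now I turn to the calculation and stay with geometry. The path has a single stage. I go straight to the saddle point. Its optimised structure has a C1-C3 distance of 2.29 Å at the transition state. The forecast of 2.27 Å for C1-C3 was 0.02 Å too short, which counts as a hit. The other new bond shows an N8-C6 distance of 2.33 Å. The forecast of 2.52 Å for N8-C6 was 0.19 Å too long. For scale I want the finished ring. There the calculation has a C1-C3 distance of 1.50 Å at the product end of the path and an N8-C6 distance of 1.43 Å.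

How far have the bonds come? By bond order is meant the Wiberg bond order in the IAO basis, by charge the IAO charge, at B3LYP-D3(BJ)/def2-SVP. At the saddle point I read C1-C3 with a bond order of 0.28 at the transition state and N8-C6 with a bond order of 0.22. Among the older bonds I note C1-N4 with a bond order of 1.31, C3-C6 with a bond order of 2.49 and N4-N8 with a bond order of 2.31. I put these on a scale from one end of the path to the other. C1-C3 stands at 28% of its change in bond order, and N8-C6 stands at 20% of its change in bond order. On average the two forming bonds stand at 24% of their change in bond order. The pair of forming bonds gives a synchronicity of 0.84 at the transition state. The blind forecast that the transition state would be early holds: the transition state is early.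

Now the partners. I compare the two orbital pairings. The gap from the HOMO of partner B to the LUMO of partner A at B3LYP-D3(BJ)/def2-SVP, 7.0 eV, is larger than the gap from the HOMO of partner A to the LUMO of partner B at B3LYP-D3(BJ)/def2-SVP, 5.8 eV. Where has the charge gone at the saddle point? Partner A has given up 0.16 e of charge at the transition state, and partner B has taken up 0.16 e of charge at the transition state.

Only now do I need energies. Unless something else is named, an energy here is an electronic energy at ωB97M-V/def2-TZVP on geometries from B3LYP-D3(BJ)/def2-SVP in the gas phase and a barrier is counted from the separated molecules. I take the end points of the step first. The step comes with a reaction energy of -60.2 kcal/mol at ωB97M-V/def2-TZVP//B3LYP-D3(BJ)/def2-SVP in the gas phase, in electronic energy, between the separate, relaxed molecules of the two sides. Then I want the cost of reaching the saddle point, split by partner. The 13.9 kcal/mol of electronic energy to distort partner A, the 11.2 kcal/mol of electronic energy to distort partner B and the electronic interaction energy of -15.3 kcal/mol between them add up to the barrier of 9.8 kcal/mol in electronic energy above the separated molecules at B3LYP-D3(BJ)/def2-SVP in the gas phase. One question remains: how high is the barrier across the levels? With the saddle point and the minima on both sides kept as optimised at B3LYP-D3(BJ)/def2-SVP, the barrier in electronic energy above the separated molecules in the gas phase comes to 9.8 kcal/mol at B3LYP-D3(BJ)/def2-SVP, 10.9 kcal/mol at M06-2X/6-31G(d), 13.8 kcal/mol at M06-2X/def2-TZVP, 9.3 kcal/mol at PBE0-D3(BJ)/def2-SVP and 12.4 kcal/mol at ωB97M-V/def2-TZVP. The blind forecast of 16.0 kcal/mol for the barrier in electronic energy above the separated molecules at ωB97M-V/def2-TZVP//B3LYP-D3(BJ)/def2-SVP in the gas phase was 3.6 kcal/mol too high.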